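`CC/[CH:9]=[N+:6](/C)[O-:4].NC(=O)[CH:2]=[CH2:5]>>CC[C@H:9]1[N:6](C)[O:4][CH2:5][C@H:2]1C(N)=O`

`C/[N+:6]([O-:4])=[CH:9]/C1CC1.NC(=O)[CH:2]=[CH2:5]>>C[N:6]1[O:4][CH2:5][C@H:2](C(N)=O)[C@@H:9]1C1CC1`

One class holds both reactions shown: taken from left to right as drawn, either one is a 1,3-dipolar cycloaddition of a nitrone to an alkene.

The single change between the two structures is the group on C9: the ethyl member carries an ethyl group there, the cyclopropyl member a cyclopropyl group. The left-hand side of each reaction holds two separate molecules. One is the nitrone, with the double bond C9-N6, a methyl group and a positive formal charge on N6, and a negative formal charge on O4. The other is an alkene with the double bond C2-C5, a carbamoyl group on C2 and a methylene end at C5. The right-hand side holds one molecule, a five-membered ring of the atoms N6, O4, C5, C2 and C9, with both formal charges gone and with C9 and C2 drawn as stereocentres. In both members, two new bonds stand on the right-hand side: C9-C2 and O4-C5. C9-N6 drops to a single bond, and C2-C5 drops to a single bond. The changed group sits directly on C9, an atom whose bonds change: on the left-hand side at the carbon end of the nitrone's double bond, on the right-hand side at the ring carbon joined to N6 and C2.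

At neither level is a structure relaxed again: reactants and products stand as optimised at B3LYP-D3(BJ)/def2-SVP; the reaction energies compared are electronic ones, for the gas phase; which member has the lower, that is the more negative, reaction energy is said only for differences above 1.0 kcal/mol; both reaction energies are defined alike: the difference between the separate, relaxed molecules of the two sides, with the left-hand side subtracted.

The ethyl member's reaction energy at B3LYP/def2-SVP amounts to -22.1 kcal/mol, the cyclopropyl member's to -20.9 kcal/mol; the difference comes to 1.2 kcal/mol, and the lower value belongs to the ethyl member.

Taken at B3LYP-D3(BJ)/def2-SVP, the reaction energy is -30.8 kcal/mol in the ethyl member's case and -29.9 kcal/mol in the cyclopropyl member's; with a difference of 0.9 kcal/mol no lower member is named.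

On paper, the cyclopropyl member's reaction forwards and the ethyl member's backwards add up to an exchange, whose energy is the cyclopropyl member's reaction energy less the ethyl member's.

The step from B3LYP/def2-SVP to B3LYP-D3(BJ)/def2-SVP changes the reaction energy of the ethyl member by -8.7 kcal/mol and that of the cyclopropyl member by -9.0 kcal/mol; the difference between the two changes by 0.3 kcal/mol, from +1.2 kcal/mol to +0.9 kcal/mol.

Within the class (286 counted pairs from 353 reactions), signs aside, the median is 6.9 kcal/mol for a reaction energy's shift and 0.7 kcal/mol for a difference's change, and 1.4 kcal/mol bounds the change in eight pairs out of ten; a lower member can be named at B3LYP/def2-SVP in 188 pairs: at B3LYP-D3(BJ)/def2-SVP the same member is lower in 165, the other in 2, and the call is too close in 21; this pair is part of that count.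

On a further pair from this class, no correction is applied: the difference at B3LYP/def2-SVP is taken over at B3LYP-D3(BJ)/def2-SVP, and eight times out of ten that misses by 1.4 kcal/mol or less; in 165 of the 188 ranked pairs the lower member stays the same; one reaction energy alone shifts by 6.9 kcal/mol in the median, at least double the 0.7 kcal/mol of a difference; the 1.4 kcal/mol reflects how the differences scatter, not how accurate either level is.

In this pair the difference changes by 0.3 kcal/mol, within the rule's 1.4 kcal/mol; the ethyl member lies lower at B3LYP/def2-SVP, while at B3LYP-D3(BJ)/def2-SVP no lower member can be named.

How often such an estimate holds was counted on some computed cases of the class; for further cases it may hold less often.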